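`C1CCC([c:11]2[n:2][n:1][cH:3][n:5][n:7]2)C1.CO[C:8]#[CH:6]>>CO[C:8]1=[CH:6][C@:11]2(C3CCCC3)[N:2]=[N:1][C@H:3]1[N:5]=[N:7]2`

`C1COC([c:11]2[n:2][n:1][cH:3][n:5][n:7]2)O1.CO[C:8]#[CH:6]>>CO[C:8]1=[CH:6][C@@:11]2(C3OCCO3)[N:2]=[N:1][C@@H:3]1[N:5]=[N:7]2`

As drawn, from left to right, either reaction is a Diels-Alder reaction of an azine with an alkyne.

The alkyne is the same in the cyclopentyl member and the 1,3-dioxolan-2-yl member: a terminal alkyne whose carbon C8 carries a methoxy group through its oxygen and whose carbon C6 carries a hydrogen. The azine core is shared as well: a six-membered ring of four nitrogens and two carbons, running C11, N2, N1, C3, N5, N7 and back to C11, with a hydrogen on C3. C3 and C11 stand opposite each other in this ring. In both reactions two bonds form, C3-C8 and C11-C6, and no bond breaks as drawn. C8-C6 drops to a double bond. C3-N1, C3-N5, N2-C11 and N7-C11 each drop to a single bond, while N1-N2 and N5-N7 each rise to a double bond. The one group that is changed stands directly on C11, a ring carbon that forms a new bond. In the cyclopentyl member this group is a saturated five-membered carbon ring. In the 1,3-dioxolan-2-yl member it is a saturated five-membered ring with two oxygens, attached through the carbon between them. Each product is a bicyclic molecule with bridgeheads C3 and C11, linked by three two-atom bridges: C8-C6, N1-N2 and N5-N7. The methoxy group stands on C8, the hydrogen on C3, and the changed group on C11.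

Every barrier below is an electronic energy at B3LYP-D3(BJ)/def2-SVP; the energies in both media rest on the geometries optimised in the gas phase; gaps of 1.0 kcal/mol or less are left uncalled; the two barriers have the same kind of zero: the separated molecules.

In the gas phase the calculation gives 12.4 kcal/mol for the cyclopentyl member and 9.7 kcal/mol for the 1,3-dioxolan-2-yl member: the 1,3-dioxolan-2-yl member has the lower barrier, by 2.7 kcal/mol.

The cyclopentyl member comes to a barrier of 13.4 kcal/mol in a conductor-like polarizable continuum model of acetonitrile, the 1,3-dioxolan-2-yl member to one of 11.5 kcal/mol, a gap of 1.9 kcal/mol with the 1,3-dioxolan-2-yl member as the lower.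

With the change of medium the cyclopentyl member's barrier moves by +1.0 kcal/mol and the 1,3-dioxolan-2-yl member's by +1.8 kcal/mol; the gap between the two, counted as the 1,3-dioxolan-2-yl member's barrier less the cyclopentyl member's, changes from -2.7 kcal/mol to -1.9 kcal/mol, by 0.8 kcal/mol.

For the 150 pairs counted in this class, which 119 reactions make up, a barrier's move has a median size of 0.3 kcal/mol, a gap's move one of 0.4 kcal/mol, and eight of ten gaps move by no more than 0.9 kcal/mol; taken over the 74 pairs whose gap is called in the gas phase: the same order in the conductor-like model of acetonitrile in 52, the other order in 1, too close to call in 21; the class's count takes in this pair too.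

If a further pair of this class is in question, what the gap is in the gas phase serves as the estimate in the conductor-like model of acetonitrile, and eight of ten stay within 0.9 kcal/mol of that; a barrier by itself moves by 0.3 kcal/mol in the median, no further than a gap (0.4 kcal/mol); none of these numbers says how accurate the continuum model is.

Here the gap moves by 0.8 kcal/mol, which is within the allowance of 0.9 kcal/mol; the 1,3-dioxolan-2-yl member has the lower barrier in the gas phase and in the conductor-like model of acetonitrile alike: the order holds.

How often such an estimate holds was counted on some computed cases of the class; for further cases it may hold less often.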